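What can be read off the drawings alone? The alkene `C/[CH:6]=[CH:4]/C` carries one methyl group on C6 and one on C4, and the two carbons are drawn with a double bond between them. The formamide `C[NH:7][CH:8]=O` has a methyl group and a hydrogen on N7, and N7 is bonded to the formyl carbon C8, which carries the oxygen. In the product `C[C@H:6]([CH:8]=O)[C@H:4](C)[NH:7]C` the formyl group sits on C6 and the methylamino group sits on C4. So C8-C6 forms, N7-C4 forms and N7-C8 breaks, while C6-C4 drops to a single bond. The four reacting atoms close a ring of four at the transition state.

What would one think from this much? The forecaster reasoned that a four-centre addition of a single bond across a double bond should be costly. It reasoned that the amide bond would be hard to cleave, since the nitrogen lone pair was thought to lend it double-bond character. The forecaster expected a very high barrier on these grounds. The forecaster argued that the amide bond would have to be largely broken before the new bonds could be stabilised, so the transition state should be late. From polarity it reasoned that the alkene would attack the formyl carbon, so that C8-C6 should change before N7-C4. The forecaster pictured a path that would run in two stages, with the nitrogen expected to swing onto C4 only afterwards.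

Each of these claims needs a number. Two conventions have to be fixed beforehand: energies are given in electronic energy at B3LYP-D3(BJ)/def2-SVP in the gas phase, unless something else is named, and a barrier is counted from the complex of the two partners. Likewise, by bond order is meant the Wiberg bond order in the IAO basis, by charge the IAO charge.

Where do the atoms stand at the reactant end of the path, and what has been paid there? In the calculation, 1% into the stretch of the path in which the bonds change, the electronic energy at B3LYP-D3(BJ)/def2-SVP in the gas phase stands at 28.6 kcal/mol above the complex of the two partners; C8-C6 is 2.35 Å long (bond order 0.05), N7-C4 is 2.39 Å long (0.01), N7-C8 is 1.39 Å long (1.12).

How high is the top? The optimised saddle point has a barrier in electronic energy above the complex of the two partners at B3LYP-D3(BJ)/def2-SVP in the gas phase that comes to 59.2 kcal/mol. A second level on the same geometry yields a barrier in electronic energy above the complex of the two partners at ωB97M-V/def2-TZVP//B3LYP-D3(BJ)/def2-SVP in the gas phase that comes to 61.5 kcal/mol. On the height, then, the blind forecast of 65.0 kcal/mol for the barrier in electronic energy above the complex of the two partners at B3LYP-D3(BJ)/def2-SVP in the gas phase lies 5.8 kcal/mol over the calculated value.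

Where on the path is that top? The transition state comes at 30% of the stretch of the path in which the bonds change. As to its character, the blind forecast that the transition state would be late does not hold: judged by how far the bond changes have come, the transition state is central.

Which bond moves when? For the new carbon-carbon bond and the amide bond there is a computed answer: along the path N7-C8 lags behind C8-C6. The two new bonds are a separate question, and the blind forecast that C8-C6 would change before N7-C4 along the path stays open: the calculation does not settle it. The forecast that the path would run in two stages does not hold: along the path the bonds change in one stage.

What remains is to look at the product end, at the same three distances and at the energy. The calculation finds that 99% into the stretch of the path in which the bonds change, the electronic energy at B3LYP-D3(BJ)/def2-SVP in the gas phase stands at 11.4 kcal/mol above the complex of the two partners; C8-C6 is 1.53 Å long (bond order 0.95), N7-C4 is 1.49 Å long (0.97), N7-C8 is 2.33 Å long (0.11).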